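What sits on the reacting atoms can be read straight off the drawing: `C[CH2:6][OH:9].FC(F)[C:7](c1ccc(Br)cc1)=[O:5]>>C[CH:6]=[O:9].FC(F)[C@@H:7](c1ccc(Br)cc1)[OH:5]`. C6 carries a methyl group, H6 and the oxygen O9, and O9 bears H9. C7 carries a difluoromethyl group, a bromophenyl ring and the carbonyl oxygen O5. The step drawn here, read from left to right, is an uncatalysed transfer of two hydrogens from an alcohol to a carbonyl group. As drawn, H6-C7 and H9-O5 form, H6-C6 and O9-H9 break, C6-O9 rises to a double bond and C7-O5 drops to a single bond.

What could one say from this alone? The forecaster pictured H6 moving like a hydride and H9 moving like a proton across one cyclic array. The forecaster judged that a hydride moving without charge stabilization would be intrinsically costly, and it expected the difluoromethyl group to pull the barrier down a little. The forecaster thought that turning a ketone into an alcohol at the expense of an alcohol becoming an aldehyde would normally be slightly uphill. It expected the fluorines next to C7 to shift the balance toward the alcohol, and it expected a mildly downhill step.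

Before any number can mean anything, the terms must be fixed: the level is ωB97M-V/def2-TZVP//B3LYP-D3(BJ)/def2-SVP in the gas phase, the energies are given in electronic energy and a barrier is counted from the separated molecules, unless something else is named. So how high is the saddle point? The calculation finds a 27.0 kcal/mol barrier at ωB97M-V/def2-TZVP//B3LYP-D3(BJ)/def2-SVP in the gas phase, in electronic energy, above the separated molecules. The blind forecast of 38.0 kcal/mol for the barrier in electronic energy above the separated molecules at ωB97M-V/def2-TZVP//B3LYP-D3(BJ)/def2-SVP in the gas phase came out 11.0 kcal/mol too high.

Is that bare figure the one to trust? With zero-point motion included, the answer is a 23.7 kcal/mol barrier at ωB97M-V/def2-TZVP//B3LYP-D3(BJ)/def2-SVP in the gas phase, in electronic energy with zero-point energy, above the separated molecules. Enthalpy brings a 23.0 kcal/mol barrier at ωB97M-V/def2-TZVP//B3LYP-D3(BJ)/def2-SVP in the gas phase, in enthalpy, above the separated molecules. Free energy brings a 36.1 kcal/mol barrier at ωB97M-V/def2-TZVP//B3LYP-D3(BJ)/def2-SVP in the gas phase, in free energy (harmonic, 1 atm), above the separated molecules.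

What about the softest vibrations? The treatment of low modes after Grimme places each vibration's entropy between that of a harmonic oscillator and that of a free rotor, closer to the rotor the softer the vibration, while zero-point energy and enthalpy stay harmonic. That treatment yields a 36.9 kcal/mol barrier at ωB97M-V/def2-TZVP//B3LYP-D3(BJ)/def2-SVP in the gas phase, in free energy (low modes after Grimme, 1 atm), above the separated molecules.

And the standard state? The harmonic treatment yields a 34.2 kcal/mol barrier at ωB97M-V/def2-TZVP//B3LYP-D3(BJ)/def2-SVP in the gas phase, in free energy (harmonic, 1 M), above the separated molecules, and the Grimme treatment yields a 35.0 kcal/mol barrier at ωB97M-V/def2-TZVP//B3LYP-D3(BJ)/def2-SVP in the gas phase, in free energy (low modes after Grimme, 1 M), above the separated molecules.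

One question remains: from where is the climb counted? The two partners can form a complex, and from that minimum the calculation has a 33.6 kcal/mol barrier at ωB97M-V/def2-TZVP//B3LYP-D3(BJ)/def2-SVP in the gas phase, in electronic energy, above the complex of the two partners. The free-energy counterpart is a 30.9 kcal/mol barrier at ωB97M-V/def2-TZVP//B3LYP-D3(BJ)/def2-SVP in the gas phase, in free energy (harmonic, 1 M), above the complex of the two partners.

How far apart do the two zeros lie on the geometry's own level? Counted from the complex of the two partners the barrier in electronic energy at B3LYP-D3(BJ)/def2-SVP in the gas phase is 11.5 kcal/mol higher than counted from the separated molecules. The depth of the complex is no sharp number here: in a double-zeta basis close partners borrow each other's basis functions, and that lowers both the complex and the transition state by a few kcal/mol against the separated molecules.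

Where does the step lead? The step delivers a -2.8 kcal/mol reaction energy at ωB97M-V/def2-TZVP//B3LYP-D3(BJ)/def2-SVP in the gas phase, in electronic energy, between the separate, relaxed molecules of the two sides. The blind forecast of -3.0 kcal/mol for the reaction energy in electronic energy between the separate, relaxed molecules of the two sides at ωB97M-V/def2-TZVP//B3LYP-D3(BJ)/def2-SVP in the gas phase came out 0.2 kcal/mol too low, which counts as a hit. The path has a -5.2 kcal/mol reaction energy at ωB97M-V/def2-TZVP//B3LYP-D3(BJ)/def2-SVP in the gas phase, in electronic energy, between the minima at the two ends of the path. The same path also shows a -1.8 kcal/mol reaction energy at B3LYP-D3(BJ)/def2-SVP in the gas phase, in electronic energy, between the minima at the two ends of the path.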